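Begin with the ring of atoms in which the bonds change, here in `C=[C:2]1[NH:8][C:4](=O)[C@@H:1]1C>>C=[C:2]=[CH:1]C.O=[C:4]=[NH:8]`. This step is classed by the bonds that change in it: a carbon-carbon bond breaks, a carbon-nitrogen bond breaks, a carbon-carbon single bond becomes a double bond and a carbon-nitrogen single bond becomes a double bond; the other members are steps that start from one molecule, taken from two public data sets and computed anew, that share this pattern. In the steps of one class the same bonds change and the same ones share an atom; the members have at most 9 non-hydrogen atoms.

What is the molecule on the left? It is a four-membered lactam, and its ring runs C1, C2, N8, C4. What sits on those atoms? C1 carries a methyl group and one hydrogen, and it is the stereocentre of the drawing. C2 carries an exocyclic methylene group. N8 carries a hydrogen, and C4 is the carbonyl carbon, with its oxygen. Which bonds change? Two ring bonds that share no atom break: C1-C4 and N8-C2. The other two ring bonds, C1-C2 and N8-C4, each rise to a double bond. At the saddle point the reacting atoms form a ring of four atoms. What stands on the right? You get two molecules. One is an allene, in which C2 now stands between two double bonds, to its methylene carbon and to C1, and C1 bears the methyl group and its hydrogen. The other is isocyanic acid, in which C4 stands between two double bonds, to N8 and to its oxygen, and N8 bears its hydrogen.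

B3LYP-D3(BJ)/def2-SVP for energies, geometries and harmonic frequencies alike, an ideal gas at 298.15 K and 1 atm; in this class one molecule passes through the saddle point, and barriers count from the minimum at the reactant end of the path. A free energy of activation holds more than the electronic barrier: the changes in zero-point energy and thermal enthalpy, and the entropy change times minus the temperature. In free energy the barrier of this step reads 60.3 kcal/mol, in electronic energy 64.6 kcal/mol: they differ by the correction, -4.3 kcal/mol. A lone molecule gives up neither its translation nor much of its rotation on the way up, so the entropy term stays small: -1.3 kcal/mol. Four in five of 77 counted steps of the class show a correction from -4.7 kcal/mol to -2.2 kcal/mol, median -3.5 kcal/mol; this step's correction lies inside that range. Taking 3.5 kcal/mol off the electronic barrier of each of these steps gave the one in free energy to within 1.3 kcal/mol in at least four cases in five: the margin to keep. Here: 61.1 kcal/mol with the median correction, 60.3 kcal/mol by the calculation: 0.8 kcal/mol apart, inside the margin.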